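`CC/[CH:1]=[N+:5](/C)[O-:8].CCO[C:3]#[CH:2]`

The ring to watch has five atoms: C1, N5 and O8 from the nitrone, C2 and C3 from the alkyne, as drawn in `CC/[CH:1]=[N+:5](/C)[O-:8].CCO[C:3]#[CH:2]>>CCO[C:3]1=[CH:2][C@H:1](CC)[N:5](C)[O:8]1`. As drawn, from left to right, this step is a 1,3-dipolar cycloaddition of a nitrone to an alkyne. In the nitrone, C1 carries the ethyl group and one hydrogen, N5 carries the methyl group and a formal plus charge, and O8 carries a formal minus charge. In the alkyne, C3 carries the ethoxy group and C2 its one hydrogen. Two bonds form, C1-C2 and O8-C3. C1-N5 drops to a single bond, and C2-C3 goes from a triple to a double bond. Both formal charges are gone in the product, where the ring is closed.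

Anyone planning this step wants one figure for how hard it is, and a barrier comes in several versions. How high is the saddle point? From which starting point is that height counted? How far does the figure move when the method changes, and when the molecules sit in a solvent?

The setting, unless another is named: electronic energy, ωB97M-V/def2-TZVP//B3LYP-D3(BJ)/def2-SVP, the gas phase, with a barrier measured from the separated molecules. On those terms the calculation arrives at an 11.9 kcal/mol barrier in electronic energy above the separated molecules at ωB97M-V/def2-TZVP//B3LYP-D3(BJ)/def2-SVP in the gas phase.

The partners also form a complex on the way in, and this minimum at the reactant end of the path is a starting point of its own. The same saddle point carries an 18.5 kcal/mol barrier in electronic energy above the complex of the two partners at ωB97M-V/def2-TZVP//B3LYP-D3(BJ)/def2-SVP in the gas phase. Setting the two starting points side by side, counted from the complex of the two partners the barrier in electronic energy at B3LYP-D3(BJ)/def2-SVP in the gas phase is 9.1 kcal/mol higher than counted from the separated molecules. One caution: in a basis of this size each partner borrows the other's basis functions once the two are close, which lowers the complex and the transition state by a few kcal/mol against the separated molecules (basis-set superposition).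

Now the method. Level after level on the same structures (the saddle point and the minima on both sides, from B3LYP-D3(BJ)/def2-SVP), the barrier in electronic energy above the separated molecules in the gas phase reads 6.3 kcal/mol at B3LYP-D3(BJ)/def2-SVP, 13.1 kcal/mol at B3LYP/6-31G(d), 11.7 kcal/mol at B3LYP-D3(BJ)/def2-TZVP, 13.3 kcal/mol at M06-2X/def2-TZVP and 11.9 kcal/mol at ωB97M-V/def2-TZVP. The geometries all came from one level, and that level is the yardstick for the next three comparisons. Taking them in turn, from B3LYP-D3(BJ)/def2-SVP to B3LYP/6-31G(d)//B3LYP-D3(BJ)/def2-SVP the barrier, counted from the separated molecules, rises by 6.8 kcal/mol; both barriers are in electronic energy in the gas phase. Next, from B3LYP-D3(BJ)/def2-SVP to B3LYP-D3(BJ)/def2-TZVP//B3LYP-D3(BJ)/def2-SVP the barrier, counted from the separated molecules, rises by 5.4 kcal/mol; both barriers are in electronic energy in the gas phase. Finally, from B3LYP-D3(BJ)/def2-SVP to M06-2X/def2-TZVP//B3LYP-D3(BJ)/def2-SVP the barrier, counted from the separated molecules, rises by 7.0 kcal/mol; both barriers are in electronic energy in the gas phase.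

Last come the surroundings of the reacting pair, with two solvents and two continuum models for each. Starting with one solvent, at B3LYP-D3(BJ)/def2-SVP, in electronic energy, a conductor-like polarizable continuum model of toluene in place of the gas phase raises the barrier, counted from the separated molecules, by 2.6 kcal/mol. Alongside that, at B3LYP-D3(BJ)/def2-SVP, in electronic energy, the SMD (solvation model based on density) continuum model of toluene in place of the gas phase raises the barrier, counted from the separated molecules, by 2.2 kcal/mol. Turning to the other solvent, at B3LYP-D3(BJ)/def2-SVP, in electronic energy, a conductor-like polarizable continuum model of acetonitrile in place of the gas phase raises the barrier, counted from the separated molecules, by 4.8 kcal/mol. Beside it, at B3LYP-D3(BJ)/def2-SVP, in electronic energy, the SMD (solvation model based on density) continuum model of acetonitrile in place of the gas phase raises the barrier, counted from the separated molecules, by 3.9 kcal/mol.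

Where does the step lead? Its product is `CCO[C:3]1=[CH:2][C@H:1](CC)[N:5](C)[O:8]1`, with C2-C3 as the double bond of the new ring. The step shows a -48.6 kcal/mol reaction energy in electronic energy between the minima at the two ends of the path at B3LYP-D3(BJ)/def2-SVP in the gas phase. The ring closure has a -52.4 kcal/mol reaction energy in electronic energy between the minima at the two ends of the path at ωB97M-V/def2-TZVP//B3LYP-D3(BJ)/def2-SVP in the gas phase.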